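How high is the barrier of this step, and how can one saddle point carry so many different numbers?

Look at the drawing first: `c1csc(/[CH:7]=[CH:4]/[CH:6]=[CH2:5])c1.C=CC(=O)[CH:8]=[CH2:3]>>C=CC(=O)[C@@H:8]1[C@H:7](c2cccs2)[CH:4]=[CH:6][CH2:5][CH2:3]1`. On one side, C7 carries the thiophene ring and C5 is a methylene end. On the other side, C8 carries the carbonyl group, whose carbon bears a second vinyl group, and C3 is a methylene end. Two bonds form, C5-C3 and C7-C8, and a six-membered ring closes. C6-C4 rises to a double bond, while C5-C6, C4-C7 and C3-C8 each drop to a single bond. The step drawn here, read from left to right, is a Diels-Alder reaction.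

The forecaster reasoned that the thiophene ring and the ketone should make the barrier smaller than that of an unactivated pair. It reasoned that the conjugation of the diene with the thiophene would be lost, and it judged the divinyl ketone to be only a moderate activator. The forecaster reasoned that the reaction energy would come from trading two pi bonds for two sigma bonds and closing a six-membered ring. It expected the loss of aryl and enone conjugation to offset part of that gain.

To put a number on the climb, fix the convention: here the level is ωB97M-V/def2-TZVP//B3LYP-D3(BJ)/def2-SVP in the gas phase, energies are told in electronic energy and a barrier is measured from the separated molecules, save where something else is named. The calculation finds a barrier of 12.5 kcal/mol in electronic energy above the separated molecules at ωB97M-V/def2-TZVP//B3LYP-D3(BJ)/def2-SVP in the gas phase. The blind forecast of 18.5 kcal/mol for the barrier in electronic energy above the separated molecules at ωB97M-V/def2-TZVP//B3LYP-D3(BJ)/def2-SVP in the gas phase turned out 6.0 kcal/mol too high.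

The second part of your question starts from there, with the kind of energy. Zero-point energy is the vibrational energy that a molecule keeps even at absolute zero. Including it gives a barrier of 14.4 kcal/mol in electronic energy with zero-point energy above the separated molecules at ωB97M-V/def2-TZVP//B3LYP-D3(BJ)/def2-SVP in the gas phase. Enthalpy brings a barrier of 13.6 kcal/mol in enthalpy above the separated molecules at ωB97M-V/def2-TZVP//B3LYP-D3(BJ)/def2-SVP in the gas phase. Free energy then gives a barrier of 27.7 kcal/mol in free energy (harmonic, 1 atm) above the separated molecules at ωB97M-V/def2-TZVP//B3LYP-D3(BJ)/def2-SVP in the gas phase. A new treatment of the low modes yields a barrier of 28.5 kcal/mol in free energy (low modes after Grimme, 1 atm) above the separated molecules at ωB97M-V/def2-TZVP//B3LYP-D3(BJ)/def2-SVP in the gas phase. The standard state comes next, with a barrier of 25.8 kcal/mol in free energy (harmonic, 1 M) above the separated molecules at ωB97M-V/def2-TZVP//B3LYP-D3(BJ)/def2-SVP in the gas phase. Both choices at once give a barrier of 26.7 kcal/mol in free energy (low modes after Grimme, 1 M) above the separated molecules at ωB97M-V/def2-TZVP//B3LYP-D3(BJ)/def2-SVP in the gas phase.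

Now keep the geometries and change the level. The barrier in electronic energy above the separated molecules in the gas phase, always with the saddle point and the minima on both sides as optimised at B3LYP-D3(BJ)/def2-SVP, comes to 4.3 kcal/mol at B3LYP-D3(BJ)/def2-SVP, 4.3 kcal/mol at B3LYP-D3(BJ)/6-31G(d), 11.1 kcal/mol at ωB97X-D/6-311+G(d,p), 12.8 kcal/mol at ωB97X-D/def2-TZVP and 12.5 kcal/mol at ωB97M-V/def2-TZVP. In electronic energy in the gas phase, the change from B3LYP-D3(BJ)/def2-SVP to B3LYP-D3(BJ)/6-31G(d)//B3LYP-D3(BJ)/def2-SVP moves the barrier, counted from the separated molecules, by 0.0 kcal/mol: the two values count as about the same. In electronic energy in the gas phase, the change from B3LYP-D3(BJ)/def2-SVP to ωB97X-D/6-311+G(d,p)//B3LYP-D3(BJ)/def2-SVP raises the barrier, counted from the separated molecules, by 6.8 kcal/mol. In electronic energy in the gas phase, the change from B3LYP-D3(BJ)/def2-SVP to ωB97X-D/def2-TZVP//B3LYP-D3(BJ)/def2-SVP raises the barrier, counted from the separated molecules, by 8.5 kcal/mol.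

Solvent comes last. Going from the gas phase to a conductor-like polarizable continuum model of acetonitrile at B3LYP-D3(BJ)/def2-SVP, in electronic energy, moves the barrier, counted from the separated molecules, by 0.2 kcal/mol: the two values count as about the same. Going from the gas phase to the SMD (solvation model based on density) continuum model of acetonitrile at B3LYP-D3(BJ)/def2-SVP, in electronic energy, moves the barrier, counted from the separated molecules, by 0.1 kcal/mol: the two values count as about the same. Going from the gas phase to a conductor-like polarizable continuum model of toluene at B3LYP-D3(BJ)/def2-SVP, in electronic energy, moves the barrier, counted from the separated molecules, by 0.0 kcal/mol: the two values count as about the same. Going from the gas phase to the SMD (solvation model based on density) continuum model of toluene at B3LYP-D3(BJ)/def2-SVP, in electronic energy, moves the barrier, counted from the separated molecules, by 0.6 kcal/mol: the two values count as about the same.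

Finally, see where the step leads. The path has a -33.4 kcal/mol reaction energy in electronic energy between the minima at the two ends of the path at ωB97M-V/def2-TZVP//B3LYP-D3(BJ)/def2-SVP in the gas phase. The geometry's own level has a -27.7 kcal/mol reaction energy in electronic energy between the minima at the two ends of the path at B3LYP-D3(BJ)/def2-SVP in the gas phase. The separated sides have a -42.5 kcal/mol reaction energy in electronic energy between the separate, relaxed molecules of the two sides at ωB97M-V/def2-TZVP//B3LYP-D3(BJ)/def2-SVP in the gas phase. The blind forecast of -38.0 kcal/mol for the reaction energy in electronic energy between the separate, relaxed molecules of the two sides at ωB97M-V/def2-TZVP//B3LYP-D3(BJ)/def2-SVP in the gas phase turned out 4.5 kcal/mol too high.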